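Both paths begin with one skeleton, a five-membered ring of four carbons and one sulfur, drawn as `C[C@@H:2]1[C:1](C2OCCO2)=[CH:6][CH2:4][S:9]1(=O)=O` and as `C[C@H:2]1[C:1](C2OCCO2)=[CH:6][CH2:4][S:9]1(=O)=O`. Walk round the ring: S9 carries two oxygens and is bonded to C2 and C4, C2 carries a methyl group, C1 carries a second five-membered ring with two oxygens in it, and C1 is double-bonded to C6. The two drawings differ in one respect, the sense of the stereocentre at C2. They are mirror images, and either enantiomer can take either path. What has to happen is also shared. C2-S9 breaks and C4-S9 breaks, and sulfur dioxide, `O=S=O`, leaves. C2-C1 rises to a double bond, C6-C4 rises to a double bond, and C1-C6 drops to a single bond.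

Then where is the fork? The list of changing bonds is one list for both. Each path takes its name from the alkene at C2-C1. The Z-alkene path runs `C[C@@H:2]1[C:1](C2OCCO2)=[CH:6][CH2:4][S:9]1(=O)=O>>C/[CH:2]=[C:1](\C1OCCO1)[CH:6]=[CH2:4].O=[S:9]=O`. The E-alkene path runs `C[C@H:2]1[C:1](C2OCCO2)=[CH:6][CH2:4][S:9]1(=O)=O>>C/[CH:2]=[C:1](/C1OCCO1)[CH:6]=[CH2:4].O=[S:9]=O`.

What has to be known before anything can be said about them? First, how long are the two breaking bonds at each transition state, and is one of them out in front? Next, how high is each barrier? Then, which of the geometric differences goes with the barrier? None of this can be read from the drawings.

Talk of progress needs a yardstick: the bond orders are of Wiberg's kind, in the IAO basis, at B3LYP-D3(BJ)/def2-SVP. Take the Z-alkene path: the optimised structure has C2-S9 at 2.36 Å and C4-S9 at 2.29 Å at the Z-alkene transition state. Does either bond have a lead in progress there? At the Z-alkene transition state, C2-S9 and C4-S9 are about equally far along. The E-alkene path faces the same test, and its optimised structure has C2-S9 at 2.26 Å and C4-S9 at 2.43 Å at the E-alkene transition state. Within each structure the pair can be compared: C4-S9 at the Z-alkene transition state, 2.29 Å, is shorter than C2-S9, 2.36 Å, and C2-S9 at the E-alkene transition state, 2.26 Å, is shorter than C4-S9, 2.43 Å. Is either structure placed differently along its path? The transition state is central in both paths. And the progress of the breaking bonds as a whole? The two paths are about the same in the mean share of their change in bond order that the two breaking bonds have made and the synchronicity, all at the transition state.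

Two structures are now in hand, and the heights are still open. Before any height is quoted, its terms have to be fixed: energies are given in electronic energy at ωB97M-V/def2-TZVP//B3LYP-D3(BJ)/def2-SVP in the gas phase, unless something else is named, and a barrier is counted from the reactant at its lowest located minimum. With those terms, the calculation has it that from the E-alkene path to the Z-alkene path the barrier in electronic energy above the reactant at its lowest located minimum at ωB97M-V/def2-TZVP//B3LYP-D3(BJ)/def2-SVP in the gas phase goes down by 3.1 kcal/mol, from 36.7 kcal/mol to 33.6 kcal/mol. In the calculation, the Z-alkene path is favoured over the E-alkene path, of the paths computed. A sceptic asks next how much of this hangs on the method, and the calculation has a second pair of barriers for that: the barrier in electronic energy above the reactant at its lowest located minimum at B3LYP-D3(BJ)/def2-SVP in the gas phase on the E-alkene path, 20.6 kcal/mol, is higher than that on the Z-alkene path, 19.0 kcal/mol. Barriers are one thing and the ends of the paths another, and a careful reader keeps them apart. For the two ends of each path, the reaction energy in electronic energy between the separate, relaxed molecules of the two sides at ωB97M-V/def2-TZVP//B3LYP-D3(BJ)/def2-SVP in the gas phase on the E-alkene path, 20.2 kcal/mol, is lower than that on the Z-alkene path, 22.6 kcal/mol.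

Now back to the distances, one bond at a time. For the bond from sulfur to the methyl-bearing carbon, C2-S9 at the Z-alkene transition state, 2.36 Å, is longer than that bond at the E-alkene transition state, 2.26 Å. For the bond from sulfur to the methylene carbon, C4-S9 at the E-alkene transition state, 2.43 Å, is longer than that bond at the Z-alkene transition state, 2.29 Å. Does the C2-S9 distance at the transition state go along with the barrier here?

In this pair the lower barrier in electronic energy above the reactant at its lowest located minimum at ωB97M-V/def2-TZVP//B3LYP-D3(BJ)/def2-SVP in the gas phase goes with the longer C2-S9 distance at the transition state.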